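`CS[C:4](=[S:1])[O:5][C@@H:6](C=O)[CH2:3]c1ccco1`

The reacting atoms lie between a formyl group and a furan ring: C6 bears the formyl group, its neighbour C3 bears the furan ring, and O5 on C6 leads on to C4, in the reaction `CS[C:4](=[S:1])[O:5][C@@H:6](C=O)[CH2:3]c1ccco1>>CS[C:4]([SH:1])=[O:5].O=C/[CH:6]=[CH:3]/c1ccco1`.

The step drawn here, read from left to right, is a Chugaev elimination.

What does the molecule on the left hold? In `CS[C:4](=[S:1])[O:5][C@@H:6](C=O)[CH2:3]c1ccco1`, C3 is a methylene carbon with H3 and one further hydrogen, and C6 is a stereocentre with one hydrogen. C4 bears three groups: the thione sulfur S1, the oxygen O5 and a methylthio group.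

What stands on the right? There are two separate molecules. In `CS[C:4](=[O:5])[SH:1]`, C4 bears the methylthio group, O5 as a carbonyl oxygen, and S1 as a thiol sulfur carrying the former H3. The second molecule, `O=C/[CH:6]=[CH:3]/c1ccco1`, is an unsaturated aldehyde, drawn with a trans double bond joining C6, which bears the formyl group, to C3, which bears the furan ring.

Which bonds differ between the two sides? H3 passes from C3 to S1: H3-S1 forms and C3-H3 breaks. C6-O5 breaks as well, and this parts the two product molecules. C3-C6 rises to a double bond. O5-C4 rises to a double bond, and C4-S1 drops to a single bond.

The comparison is of electronic energies in the gas phase; a reaction energy is the difference between the separate, relaxed molecules of the two sides; the geometries come from B3LYP-D3(BJ)/def2-SVP and stay the same at both levels. At B3LYP/def2-SVP this step's reaction energy is -4.9 kcal/mol; at B3LYP-D3(BJ)/def2-SVP it is 4.5 kcal/mol: a shift of +9.4 kcal/mol; the reaction energy's sign turns between the two levels. Within the class, over 224 counted steps, the median shift is +7.8 kcal/mol, with eight of ten between +5.5 kcal/mol and +10.0 kcal/mol; among those counted, this step lies inside that span. For a further step of this class, add 7.8 kcal/mol to its reaction energy at B3LYP/def2-SVP to estimate the one at B3LYP-D3(BJ)/def2-SVP, allowing 2.3 kcal/mol, that span's farthest reach from its median; the margin tells how well the one level can stand in for the other in this class, not how accurate either is. On this step: -4.9 kcal/mol plus 7.8 kcal/mol gives 2.9 kcal/mol, against 4.5 kcal/mol at B3LYP-D3(BJ)/def2-SVP; the two values lie 1.6 kcal/mol apart, inside the margin; if the 7.8 kcal/mol is left out, the gap comes to 9.4 kcal/mol.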